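Which bonds have to be made and broken in `[H]/N=[C:5](\N[C:1](C)=[O:9])[CH:7]=O>>[H]/N=[C:5]1\N[C@:1]1(C)[O:9][CH:7]=O`?

The class of this step gathers steps that start from one molecule, drawn from two public data sets and recomputed alike, in each of which, as here, a carbon-carbon bond forms, a carbon-oxygen bond forms, a carbon-carbon bond breaks and a carbon-oxygen double bond becomes a single bond.

Of a structure only the changing bonds, and which of them have an atom in common, decide on membership; 10 non-hydrogen atoms is the largest member's size.

Between the labelled atoms, C1-C5 forms and C7-O9 forms. C5-C7 breaks, and C1-O9 drops to a single bond.

What does each reacting atom carry in the reactant? The molecule is a single open chain. C5 has a double bond to an imine nitrogen, which bears one hydrogen, and a single bond to a second nitrogen, which also bears one hydrogen and links C5 to C1. Its third neighbour is C7, the carbon of a formyl group. C7 bears one hydrogen and a carbonyl oxygen of its own, distinct from O9. C1 is the carbonyl carbon of an acetyl group: it bears a methyl group, the linking nitrogen and the double-bonded O9.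

What is new in the product? A ring of three atoms now stands there, made of C1, C5 and the linking nitrogen. C1 bears the methyl group and O9 as well as its two ring bonds. O9 joins C1 to C7, and the formyl group is now part of a formate ester.

Electronic energies in the gas phase, barriers from the minimum at the reactant end of the path; both levels on geometries from B3LYP-D3(BJ)/def2-SVP.

The barrier of this step: 92.8 kcal/mol at B3LYP/def2-SVP; 92.4 kcal/mol at B3LYP-D3(BJ)/def2-SVP; the move, -0.4 kcal/mol.

The 119 steps of its class computed alike show -0.1 kcal/mol in the median for that change, eight of ten between -1.0 kcal/mol and +0.4 kcal/mol: this step lies inside that span.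

The class's median move is small, -0.1 kcal/mol, so it is the allowance that counts; the barrier at B3LYP-D3(BJ)/def2-SVP of a next step computed alike is estimated by its barrier at B3LYP/def2-SVP with the class's median added, give or take 0.9 kcal/mol: in the class itself that held for eight of ten or more of the steps.

If nothing is added, this step's barrier at B3LYP/def2-SVP is 0.4 kcal/mol off the one at B3LYP-D3(BJ)/def2-SVP; the sum with the median, 92.7 kcal/mol, is 0.3 kcal/mol off, within the allowance.

This step is itself among the 119 steps counted.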